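Which bonds have to be made and which broken in `C[N:2]=[C:1]=[N:8]CC#N.C[C:3](=[O:4])[OH:9]>>C/[N:2]=[C:1](/[NH:8]CC#N)[O:4][C:3](C)=[O:9]`?

As drawn, from left to right, this step is an addition of a carboxylic acid to a carbodiimide over a ring of six, giving the O-acylisourea.

On the product side, N8-H9 and C1-O4 are new bonds. O9-H9 is gone, and H9 passes from O9 to N8.

What stands on the left? One molecule is the carbodiimide, in which C1 has a double bond to N2 and another to N8. N2 carries a methyl group, and N8 carries a methylene group that bears the cyano group. The other molecule is acetic acid: C3 carries a methyl group, a double bond to O4 and a single bond to O9, and O9 carries H9.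

Which oxygen goes where? The oxygen that bonds to C1 is O4, the doubly bound oxygen of the acid. The oxygen that gives up H9 is O9.

What stands on the right? One molecule, in which C1 has three neighbours: N2, N8 and O4. N8-C1 drops to a single bond, and N8 now carries the former H9 and its methylene group. O4 links C1 to C3, and O4-C3 drops to a single bond. C3-O9 rises to a double bond, and C3 keeps its methyl group.

All energies are electronic energies in the gas phase; one set of geometries, optimised at B3LYP-D3(BJ)/def2-SVP, serves both levels; a reaction energy is the difference between the separate, relaxed molecules of the two sides. This step's reaction energy reads -17.2 kcal/mol at B3LYP/def2-SVP and -22.2 kcal/mol at B3LYP-D3(BJ)/def2-SVP: the reaction energy shifts by -5.0 kcal/mol. In this class, with 49 steps counted, shifts run from -6.6 kcal/mol to -4.8 kcal/mol in eight cases of ten, with a median of -5.4 kcal/mol; among those counted, this step lies inside that span. For a further step in this class, the class's rule gives its reaction energy at B3LYP-D3(BJ)/def2-SVP as the one at B3LYP/def2-SVP less 5.4 kcal/mol, allowing 1.2 kcal/mol, as far as that span reaches from the median; such a margin covers the move from one level to the other and says nothing of the error left at the second. For this step the rule yields -17.2 kcal/mol less 5.4 kcal/mol, that is -22.6 kcal/mol; the value computed at B3LYP-D3(BJ)/def2-SVP is -22.2 kcal/mol; the difference, 0.4 kcal/mol, is inside the margin.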